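`Fc1ccc([C:9]#[N+:2][CH2-:7])cc1.C[C:4]#[CH:1]>>C[C:4]1=[CH:1][CH2:7][N:2]=[C:9]1c1ccc(F)cc1`

`C[C:9]#[N+:2][CH2-:7].C[C:4]#[CH:1]>>C[C:9]1=[N:2][CH2:7][CH:1]=[C:4]1C`

Taken from left to right as drawn, each of the two reactions is a 1,3-dipolar cycloaddition of a nitrile ylide to an alkyne.

What stays the same in the 4-fluorophenyl member and the methyl member: the alkyne on the left-hand side, with a methyl group on C4 and a hydrogen on C1, and the ylide chain C9, N2, C7, with a formal positive charge on N2 and a formal negative charge on the methylene carbon C7. The right-hand side of each reaction is one neutral five-membered ring. Its ring atoms run C9, N2, C7, C1, C4. Two bonds form that the left-hand side lacks: C9-C4 and C7-C1. Nothing is broken outright. C4-C1 is a triple bond on the left and a double bond on the right, and the triple bond joining C9 to N2 on the left is a double bond on the right. The formal charges on N2 and C7 are gone. The one changed group is the substituent on C9. The 4-fluorophenyl member has a benzene ring there, bonded through one ring carbon, with the fluorine on the ring carbon opposite that one. The methyl member has a methyl group there. On both sides of both reactions this group stands directly on C9, an atom whose bonds change.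

For both members the reaction energy is taken between the separate, relaxed molecules of the two sides, right-hand side less left-hand side; the four reaction energies are electronic energies, computed at B3LYP-D3(BJ)/def2-SVP; the four numbers rest on the structures optimised in the gas phase; lower means more negative or less positive, and a lower member is named only where the two differ by more than 1.0 kcal/mol.

The reaction energies in the gas phase are -90.2 kcal/mol (the 4-fluorophenyl member) and -92.4 kcal/mol (the methyl member); the methyl member's reaction energy is the lower of the two, by 2.2 kcal/mol.

For the reaction energy in a conductor-like polarizable continuum model of acetonitrile the calculation returns -88.8 kcal/mol for the 4-fluorophenyl member and -91.4 kcal/mol for the methyl member; the two differ by 2.6 kcal/mol, with the methyl member the lower.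

Run the methyl member's reaction forwards and the 4-fluorophenyl member's backwards, on paper: the energy of that exchange is the methyl member's reaction energy less the 4-fluorophenyl member's.

Putting the conductor-like model of acetonitrile in place of the gas phase shifts the 4-fluorophenyl member's reaction energy by +1.4 kcal/mol and the methyl member's by +1.0 kcal/mol: the difference goes from -2.2 kcal/mol to -2.6 kcal/mol, a change of 0.4 kcal/mol.

For this class the count runs over 330 pairs, which draw on 305 reactions: a reaction energy shifts by 1.0 kcal/mol in the median, a difference by 0.3 kcal/mol (sizes only); eight in ten differences change by 0.6 kcal/mol at most; a lower member can be named in the gas phase in 193 pairs: in the conductor-like model of acetonitrile the same member is lower in 177, the other in none, and the call is too close in 16; this pair is one of the pairs counted for the class.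

On a further pair from this class, the difference in the conductor-like model of acetonitrile can be put equal to the one in the gas phase, a rule that is off by 0.6 kcal/mol or less eight times out of ten; the lower member stays the lower in 177 of 193 pairs that can be ranked; single reaction energies are shifted at least twice as much, 1.0 kcal/mol against 0.3 kcal/mol in the median; what is measured is the change of medium, not the error of the continuum model.

In this pair the difference changes by 0.4 kcal/mol, within the rule's 0.6 kcal/mol; and the methyl member keeps the lower reaction energy from the gas phase to the conductor-like model of acetonitrile.

How often such an estimate holds was counted on some computed cases of the class; for further cases it may hold less often.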